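`C1CC[CH:6]=[N+:3]([O-:4])C1.CS[C:1]#[C:8]C>>CS[C:1]1=[C:8](C)[C@H:6]2CCCC[N:3]2[O:4]1`

`C1CC[CH:6]=[N+:3]([O-:4])C1.C[C:8]#[C:1]CO>>C[C:8]1=[C:1](CO)[O:4][N:3]2CCCC[C@H:6]21`

The pair shown is made of two reactions of a single class: from left to right as drawn, a 1,3-dipolar cycloaddition of a nitrone to an alkyne each time.

One group separates the two reactions: the methylthio member carries a methylthio group on C1 of the alkyne, and the hydroxymethyl member carries a hydroxymethyl group on that atom. On the left-hand side of each reaction stand two separate molecules, a nitrone and an alkyne. The nitrone is a six-membered ring that holds N3 and C6, joined by a double bond; N3 bears a positive formal charge, and O4, bonded to N3, a negative one. The alkyne has a triple bond between C1 and C8. On the right-hand side of each reaction stands one bicyclic molecule: a five-membered ring of O4, N3, C6, C8 and C1 shares the C6-N3 bond with the six-membered ring. Two bonds form in both members, C6-C8 and O4-C1. C6-N3 drops to a single bond, C8-C1 drops to a double bond, and the formal charges on N3 and O4 are gone. C1, an atom whose bonds change, holds the varied group on both sides: in the methylthio member through a sulfur atom bonded directly to C1, in the hydroxymethyl member through a methylene carbon bonded directly to C1, with the hydroxyl oxygen one atom beyond it.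

The structures of reactants and products were optimised once, at B3LYP-D3(BJ)/def2-SVP, and their harmonic frequencies come from that level too; right-hand side less left-hand side, taken between the separate, relaxed molecules of the two sides: that is either member's reaction energy; lower means further towards the negative; at 1.0 kcal/mol or less apart, two reaction energies are too close to call; only the kind of energy changes; level and medium stay B3LYP-D3(BJ)/def2-SVP and the gas phase; zero-point correction means adding, for each molecule, the energy that its harmonic vibrations keep at absolute zero. In electronic energy the reaction energy of the methylthio member is -47.0 kcal/mol and that of the hydroxymethyl member -48.1 kcal/mol; the difference comes to 1.1 kcal/mol, and the lower value belongs to the hydroxymethyl member. The methylthio member's reaction energy in the zero-point-corrected energy amounts to -43.2 kcal/mol, the hydroxymethyl member's to -44.3 kcal/mol; the two differ by 1.1 kcal/mol, with the hydroxymethyl member the lower. The difference, the hydroxymethyl member's reaction energy less the methylthio member's, is what a formal exchange would cost or give: the hydroxymethyl member's reaction forwards together with the methylthio member's backwards. Between electronic energy and the zero-point-corrected energy the shifts in reaction energy are +3.8 kcal/mol for the methylthio member, +3.8 kcal/mol for the hydroxymethyl member; the difference is -1.1 kcal/mol both times: unchanged to the tenth. From 307 reactions of this class 301 pairs were formed and counted: signs aside, the median is 4.0 kcal/mol for a reaction energy's shift and 0.2 kcal/mol for a difference's change, and 0.4 kcal/mol bounds the change in eight pairs out of ten; 193 pairs can be ranked in electronic energy, and in the zero-point-corrected energy the ranking is unchanged in 187, reversed in none and lost, as too close, in 6; this pair is part of that count. For a pair of the class that was not counted, the difference in electronic energy is kept as the estimate in the zero-point-corrected energy, with 0.4 kcal/mol either way covering eight cases out of ten; in 187 of the 193 ranked pairs the lower member stays the same; one reaction energy alone shifts by 4.0 kcal/mol in the median, at least double the 0.2 kcal/mol of a difference; whether the harmonic treatment is right in itself, these counts do not say. The rule holds exactly here: the difference is the same to the tenth at both settings; the hydroxymethyl member stays the lower member, in electronic energy and in the zero-point-corrected energy.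

How often such an estimate holds was counted on some computed cases of the class; for further cases it may hold less often.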